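`Fc1ccc([N+:5]#[C-:8])cc1.C[c:6]1[n:4][n:10][c:1](C)[n:9][n:3]1`

Bonds to make, by their labels: C8-C6 and C8-C1, in `Fc1ccc([N+:5]#[C-:8])cc1.C[c:6]1[n:4][n:10][c:1](C)[n:9][n:3]1>>C[C@@:6]12/[C:8](=[N:5]\c3ccc(F)cc3)[C@@:1](C)([N:10]=[N:4]1)[N:9]=[N:3]2`. Both start at the terminal carbon C8 of the isocyanide and end at the two ring carbons of the tetrazine, C6 and C1, each of which carries a methyl group. No bond is drawn as breaking outright. On the right-hand side, C6 and C1 are joined three ways: through C8, through N4 and N10, and through N3 and N9. In the drawing, C6-N3, C6-N4, N9-C1 and C1-N10 drop to single bonds, while N3-N9 and N10-N4 rise to double bonds. C8-N5 drops from a triple to a double bond, and N5 keeps its fluorophenyl ring.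

As drawn, from left to right, this step is a [4+1] cycloaddition of an isocyanide to a 1,2,4,5-tetrazine.

The saddle point and the minima on both sides were optimised at B3LYP-D3(BJ)/def2-SVP, and every other level here is a single point on those geometries. How high is the barrier at each level? What is the reaction energy at each? How far does each barrier sit from the value at the geometry's own level?

The level is B3LYP-D3(BJ)/def2-SVP in the gas phase and the energies are given in electronic energy, unless something else is named; a barrier is counted from the separated molecules. The calculation starts from a barrier in electronic energy above the separated molecules at B3LYP-D3(BJ)/def2-SVP in the gas phase that comes to 13.9 kcal/mol. The single points open with a barrier in electronic energy above the separated molecules at PBE0-D3(BJ)/def2-SVP//B3LYP-D3(BJ)/def2-SVP in the gas phase that comes to 8.5 kcal/mol. Changing only the basis set, the saddle point has a barrier in electronic energy above the separated molecules at PBE0-D3(BJ)/def2-TZVP//B3LYP-D3(BJ)/def2-SVP in the gas phase that comes to 10.8 kcal/mol. A different functional enters with a barrier in electronic energy above the separated molecules at ωB97X-D/def2-SVP//B3LYP-D3(BJ)/def2-SVP in the gas phase that comes to 16.2 kcal/mol. Changing only the basis set from there brings a barrier in electronic energy above the separated molecules at ωB97X-D/def2-TZVP//B3LYP-D3(BJ)/def2-SVP in the gas phase that comes to 18.8 kcal/mol. Last comes a barrier in electronic energy above the separated molecules at ωB97X-D/6-311+G(d,p)//B3LYP-D3(BJ)/def2-SVP in the gas phase that comes to 16.9 kcal/mol.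

Now the reaction energies, in the order of the barriers. Computed for the step as drawn is a reaction energy of -7.3 kcal/mol in electronic energy between the separate, relaxed molecules of the two sides at B3LYP-D3(BJ)/def2-SVP in the gas phase. Then comes a reaction energy of -16.9 kcal/mol in electronic energy between the separate, relaxed molecules of the two sides at PBE0-D3(BJ)/def2-SVP//B3LYP-D3(BJ)/def2-SVP in the gas phase. After that stands a reaction energy of -14.5 kcal/mol in electronic energy between the separate, relaxed molecules of the two sides at PBE0-D3(BJ)/def2-TZVP//B3LYP-D3(BJ)/def2-SVP in the gas phase. Next is a reaction energy of -10.6 kcal/mol in electronic energy between the separate, relaxed molecules of the two sides at ωB97X-D/def2-SVP//B3LYP-D3(BJ)/def2-SVP in the gas phase. The one after it is a reaction energy of -7.8 kcal/mol in electronic energy between the separate, relaxed molecules of the two sides at ωB97X-D/def2-TZVP//B3LYP-D3(BJ)/def2-SVP in the gas phase. The closing entry is a reaction energy of -10.5 kcal/mol in electronic energy between the separate, relaxed molecules of the two sides at ωB97X-D/6-311+G(d,p)//B3LYP-D3(BJ)/def2-SVP in the gas phase.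

Now each barrier against the geometry's own level, once more in that order. Beginning with the first single point, going from B3LYP-D3(BJ)/def2-SVP to PBE0-D3(BJ)/def2-SVP//B3LYP-D3(BJ)/def2-SVP, in electronic energy in the gas phase, lowers the barrier, counted from the separated molecules, by 5.4 kcal/mol. Taking the other basis set, going from B3LYP-D3(BJ)/def2-SVP to PBE0-D3(BJ)/def2-TZVP//B3LYP-D3(BJ)/def2-SVP, in electronic energy in the gas phase, lowers the barrier, counted from the separated molecules, by 3.1 kcal/mol. On to the different functional: going from B3LYP-D3(BJ)/def2-SVP to ωB97X-D/def2-SVP//B3LYP-D3(BJ)/def2-SVP, in electronic energy in the gas phase, raises the barrier, counted from the separated molecules, by 2.3 kcal/mol. With its second basis set, going from B3LYP-D3(BJ)/def2-SVP to ωB97X-D/def2-TZVP//B3LYP-D3(BJ)/def2-SVP, in electronic energy in the gas phase, raises the barrier, counted from the separated molecules, by 4.9 kcal/mol. Finally, going from B3LYP-D3(BJ)/def2-SVP to ωB97X-D/6-311+G(d,p)//B3LYP-D3(BJ)/def2-SVP, in electronic energy in the gas phase, raises the barrier, counted from the separated molecules, by 3.0 kcal/mol.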